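`C[C:6](C)=[C:3]=O.CC(Cl)=[C:5]=[O:8]`

Two methyl groups sit on C6 of dimethylketene, and a chlorine and a methyl group sit on the carbon next to C5 of methylchloroketene: `C[C:6](C)=[C:3]=O.CC(Cl)=[C:5]=[O:8]>>C/C(Cl)=[C:5]1/[C:6](C)(C)[C:3](=O)[O:8]1`. As drawn, from left to right, this step is a [2+2] cycloaddition of two ketenes to a 4-alkylidene beta-lactone (the diketene type). On the left, C6 of dimethylketene carries a double bond to its central carbon C3, and C5 of methylchloroketene, itself a central carbon, carries a double bond to the terminal oxygen O8. The right side holds one molecule, and that molecule contains one four-membered ring. Two bonds are new there: C6-C5 forms between the methyl-bearing end of dimethylketene and the central carbon of methylchloroketene, and C3-O8 forms between the central carbon of dimethylketene and the oxygen of methylchloroketene. C6-C3 drops to a single bond, and C5-O8 drops to a single bond; both pairs of atoms remain bonded, and no bond is gone outright. C6 is a quaternary carbon on the product side, with C5 as its new neighbour. C3 is the carbonyl carbon of a cyclic ester, its other oxygen being the carbonyl oxygen of the dimethylketene unit. O8 is the ring oxygen, bonded to both C3 and C5. C5 bears an exocyclic double bond to the carbon that holds the chlorine. For both reaction energies the reactant side's energy is taken off the product side's: a difference between the separate, relaxed molecules of the two sides; geometries, harmonic frequencies and energies are all computed at B3LYP-D3(BJ)/def2-SVP in the gas phase; the class is one in which two molecules become one; free energies are for ideal gases at 298.15 K, each species at 1 atm. This step's reaction energy is -41.1 kcal/mol in electronic energy and -23.9 kcal/mol in free energy: a correction of +17.2 kcal/mol. +14.6 kcal/mol is the entropy term by itself: two freely moving molecules have become one, which trades translation and rotation for vibration; zero-point energy and thermal enthalpy make up the other +2.6 kcal/mol of the correction. Class aside, over 22,021 computed steps in which two molecules become one, none larger than 28 non-hydrogen atoms, the median of the corrections is +18.1 kcal/mol and four in five fall between +16.1 kcal/mol and +19.7 kcal/mol; where no class is known, add 18.1 kcal/mol to the electronic reaction energy and keep a margin of 2.0 kcal/mol. That margin comes from the classes counted, most of them cycloadditions, and does not hold for every class: many steps that join two molecules add only about 15 kcal/mol. Among 134 counted steps of this class the median correction is +17.4 kcal/mol; +16.9 kcal/mol to +18.1 kcal/mol holds four in five; this step lies inside that range. On a further step of the class the estimate of the reaction energy in free energy is its electronic reaction energy plus 17.4 kcal/mol, give or take 0.7 kcal/mol (how far that range reaches from its median); the margins told here describe the correction's spread, not the reaction energy's accuracy. On this step, by the count of molecules alone, -41.1 kcal/mol plus 18.1 kcal/mol gives -23.0 kcal/mol, 0.9 kcal/mol from the computed -23.9 kcal/mol: inside the count's margin of 2.0 kcal/mol. With the class's median instead, -41.1 kcal/mol plus 17.4 kcal/mol makes -23.7 kcal/mol, 0.2 kcal/mol away from the computed -23.9 kcal/mol, inside the class's margin of 0.7 kcal/mol; here the class's rule comes nearer.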